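Which bonds have to be made and which broken in this step: `O=C[C@@]1(Br)C[C@H:4]2[C:7](=O)[O:5][C@@H:6]1[CH:2]=[CH:1]2>>O=[C:7]=[O:5].O=C[C@@]1(Br)C[CH:4]=[CH:1][CH:2]=[CH:6]1`?

The step drawn here, read from left to right, is a retro-Diels-Alder loss of carbon dioxide from the bicyclic adduct of a 2-pyrone and an alkene.

C4-C7 breaks and C6-O5 breaks, and no bond forms between atoms that were apart in the reactant. Let us read the reactant, `O=C[C@@]1(Br)C[C@H:4]2[C:7](=O)[O:5][C@@H:6]1[CH:2]=[CH:1]2`, to see where those two bonds sit. C4 and C6 are the bridgeheads of the bicyclic frame, and each carries one hydrogen. Three bridges of two atoms join them. One is C7 with O5, an ester link in which C7 also carries a carbonyl oxygen, with C7 on C4 and O5 on C6. Another is the double bond between C1 and C2, with C1 on C4 and C2 on C6. The third has a methylene on C4 and, on C6, the carbon bearing bromine and the formyl group. Now the bond orders: O5-C7 rises to a double bond, C4-C1 rises to a double bond, C2-C6 rises to a double bond, and C1-C2 drops to a single bond. The products are `O=[C:7]=[O:5]`, which holds C7 and O5, and `O=C[C@]1(Br)C=CC=CC1`, a six-membered ring.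

No structure was relaxed in a solvent model: each such model acts on the gas-phase geometries as they are; the barriers told here are electronic energies, all at B3LYP-D3(BJ)/def2-SVP; barriers are heights above the reactant at its lowest located minimum. The barrier of this step is 30.5 kcal/mol in the gas phase, 27.9 kcal/mol in a conductor-like polarizable continuum model of acetonitrile: a change of -2.6 kcal/mol. Looking at all 400 counted steps of this class, the barrier shifts by a median of -1.8 kcal/mol, in eight of ten steps by -2.4 kcal/mol to -0.8 kcal/mol; this step, itself counted, lies below that span. With a further step of the class in view, the barrier in the gas phase less 1.8 kcal/mol serves as the estimate of the one in the conductor-like model of acetonitrile; the margin that goes with the estimate is 1.0 kcal/mol, the span's greatest distance from the median; that margin is on the change of medium alone; at 1.0 kcal/mol the margin is over half of the median's 1.8 kcal/mol: the rule says which way the barrier shifts rather than how far. Taking this step as the case, 30.5 kcal/mol less 1.8 kcal/mol is 28.7 kcal/mol; in the conductor-like model of acetonitrile the calculation finds 27.9 kcal/mol, a distance of 0.8 kcal/mol, inside the margin; with nothing taken off the gap would be 2.6 kcal/mol; a step past the span's end nearer the median may still be inside the margin, which goes by the longer side. This step's gas-phase barrier is better taken from ωB97M-V/def2-TZVP, which on the same geometries gives 38.5 kcal/mol.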